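`O=C[C:5]([CH:1]=[CH2:2])=[CH2:8].c1coc(C[CH:3]=[O:4])c1`

What number should I call the barrier of this step, when one saddle point can be quoted in so many ways?

Let us start from the drawing. C5 carries an aldehyde group and stands between C1, which is double-bonded to C2, and C8, a methylene end double-bonded to C5. C3 is the carbon of a second aldehyde group, double-bonded to O4, and it bears a methylene group that leads to a furan ring. Here is the step: `O=C[C:5]([CH:1]=[CH2:2])=[CH2:8].c1coc(C[CH:3]=[O:4])c1>>O=C[C:5]1=[CH:1][CH2:2][C@@H:3](Cc2ccco2)[O:4][CH2:8]1`. Two bonds form, C2-C3 and C8-O4, and the product holds a ring of six atoms. C1-C5 rises to a double bond. C2-C1, C5-C8 and C3-O4 each drop to a single bond. The step drawn here, read from left to right, is a hetero-Diels-Alder reaction of a diene with a heterodienophile.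

Before any calculation, what might one say from these structures? The forecaster judged the electronic match to be poor. It reasoned that the aldehyde group would drain electron density from the diene and that the carbonyl partner would be electron poor as well. The forecaster thought that a carbonyl partner would react sluggishly with an uncatalysed diene. It expected a barrier typical of an aldehyde partner with no activation. For the energy of the whole step, the forecaster reasoned that two pi bonds would be traded for two sigma bonds. It argued that the carbon-oxygen pi bond lost would be strong, so the gain should be smaller than in an all-carbon case. It expected the conjugation of the aldehyde group in the product to help and the step to run clearly downhill.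

Now we need a convention for the count. Unless something else is named, an energy here is an electronic energy at ωB97M-V/def2-TZVP on geometries from B3LYP-D3(BJ)/def2-SVP in the gas phase and a barrier is counted from the separated molecules. On that footing the calculation gives a barrier that comes to 19.9 kcal/mol in electronic energy above the separated molecules at ωB97M-V/def2-TZVP//B3LYP-D3(BJ)/def2-SVP in the gas phase. The blind forecast of 27.0 kcal/mol for the barrier in electronic energy above the separated molecules at ωB97M-V/def2-TZVP//B3LYP-D3(BJ)/def2-SVP in the gas phase proved 7.1 kcal/mol too high.

From here we can change the kind of energy, one term at a time. Zero-point energy is the vibrational energy that a molecule keeps even at absolute zero. Adding it brings a barrier that comes to 22.1 kcal/mol in electronic energy with zero-point energy above the separated molecules at ωB97M-V/def2-TZVP//B3LYP-D3(BJ)/def2-SVP in the gas phase. Next comes a barrier that comes to 21.1 kcal/mol in enthalpy above the separated molecules at ωB97M-V/def2-TZVP//B3LYP-D3(BJ)/def2-SVP in the gas phase. The free energy then gives a barrier that comes to 35.8 kcal/mol in free energy (harmonic, 1 atm) above the separated molecules at ωB97M-V/def2-TZVP//B3LYP-D3(BJ)/def2-SVP in the gas phase. Treating the low modes differently yields a barrier that comes to 36.5 kcal/mol in free energy (low modes after Grimme, 1 atm) above the separated molecules at ωB97M-V/def2-TZVP//B3LYP-D3(BJ)/def2-SVP in the gas phase. A change of standard state gives a barrier that comes to 33.9 kcal/mol in free energy (harmonic, 1 M) above the separated molecules at ωB97M-V/def2-TZVP//B3LYP-D3(BJ)/def2-SVP in the gas phase. With both changes in place we have a barrier that comes to 34.6 kcal/mol in free energy (low modes after Grimme, 1 M) above the separated molecules at ωB97M-V/def2-TZVP//B3LYP-D3(BJ)/def2-SVP in the gas phase.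

What if the count begins somewhere else? The same saddle point then has a barrier that comes to 26.9 kcal/mol in electronic energy above the complex of the two partners at ωB97M-V/def2-TZVP//B3LYP-D3(BJ)/def2-SVP in the gas phase. The free energy from that zero is a barrier that comes to 30.8 kcal/mol in free energy (harmonic, 1 atm) above the complex of the two partners at ωB97M-V/def2-TZVP//B3LYP-D3(BJ)/def2-SVP in the gas phase. Counted from the complex of the two partners the barrier in electronic energy at B3LYP-D3(BJ)/def2-SVP in the gas phase is 8.3 kcal/mol higher than counted from the separated molecules. The depth of the complex is no sharp number here: in a double-zeta basis close partners borrow each other's basis functions, and that lowers both the complex and the transition state by a few kcal/mol against the separated molecules.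

Finally, where does the step lead?

The path ends with a reaction energy of -20.9 kcal/mol in electronic energy between the minima at the two ends of the path at ωB97M-V/def2-TZVP//B3LYP-D3(BJ)/def2-SVP in the gas phase. The geometry method gives a reaction energy of -19.8 kcal/mol in electronic energy between the minima at the two ends of the path at B3LYP-D3(BJ)/def2-SVP in the gas phase. The step also has a reaction energy of -33.6 kcal/mol in electronic energy between the separate, relaxed molecules of the two sides at ωB97M-V/def2-TZVP//B3LYP-D3(BJ)/def2-SVP in the gas phase. The blind forecast of -19.0 kcal/mol for the reaction energy in electronic energy between the separate, relaxed molecules of the two sides at ωB97M-V/def2-TZVP//B3LYP-D3(BJ)/def2-SVP in the gas phase proved 14.6 kcal/mol too high.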